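Which bonds change when this ring gives up carbon dioxide, and how far does the barrier depend on the calculation behind it?

Look first at what sits on and beside the reacting atoms in the drawing: `COC(=O)c1ccc(-c2ccc(-[c:7]3[n:4][s:1][c:6](=O)[o:3]3)o2)cc1>>COC(=O)c1ccc(-c2ccc([C:7]#[N+:4][S-:1])o2)cc1.O=[C:6]=[O:3]`. As drawn, from left to right, this step is a loss of carbon dioxide from a 1,3,4-oxathiazol-2-one to a nitrile sulfide.

The reactant is built from three rings in a row. A benzene ring carries a methyl ester group and, para to it, a furan ring. That furan is substituted at both carbons next to its ring oxygen: one bears the benzene ring, the other bears a five-membered heterocycle.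

Walk round the heterocycle and you meet C7, N4, S1, C6 and O3, then C7 again. C7 is the atom joined to the furan, and its ring neighbours are N4 and O3. C6 is the carbonyl carbon: it bears an exocyclic oxygen and has S1 and O3 as ring neighbours. N4 and S1 carry no further group.

Two bonds break, C7-O3 and S1-C6, and these two breaks divide the heterocycle into two fragments. C6 and O3, with the exocyclic oxygen, make up carbon dioxide, in which C6-O3 rises to a double bond. C7, N4 and S1 stay on the furan as a nitrile sulfide chain: C7-N4 rises to a triple bond, N4 bears a formal positive charge, and S1, bonded to N4 alone, bears a formal negative charge. No bond of the furan, the benzene ring or the ester group changes.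

On geometries from B3LYP-D3(BJ)/def2-SVP throughout: electronic energies in the gas phase, with barriers from the reactant at its lowest located minimum. At B3LYP/def2-SVP this step's barrier is 35.5 kcal/mol, at B3LYP-D3(BJ)/def2-SVP 35.2 kcal/mol: a move by -0.3 kcal/mol. Among the 170 steps of its class computed alike the median move is -0.2 kcal/mol; between -0.4 kcal/mol and -0.1 kcal/mol lie eight of ten: this step lies inside that span. Between B3LYP/def2-SVP and B3LYP-D3(BJ)/def2-SVP the class's median move is small, -0.2 kcal/mol: on a next step of this class computed alike it is the allowance that counts: 0.2 kcal/mol around the barrier at B3LYP/def2-SVP with the median added, as in eight of ten or more of these steps. For this step the sum is 35.3 kcal/mol and the barrier at B3LYP-D3(BJ)/def2-SVP 35.2 kcal/mol: 0.1 kcal/mol apart, within the allowance; with nothing added the two barriers lie 0.3 kcal/mol apart; this step is one of the 170 steps counted. B3LYP-D3(BJ)/def2-SVP puts this step's barrier too low: on the same geometries ωB97M-V/def2-TZVP gives 43.6 kcal/mol.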